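Start with what the drawings demand. In `C[C:2](O)([NH2:1])[CH2:7]C[C:8](O)=[O:5]` the bond C2-C7 breaks and the bond N1-H1 breaks. In the same step C7-C8 forms and O5-H1 forms. C2 carries the amino nitrogen N1, a hydroxyl group and a methyl group; C8 is the carbon of the acid group and O5 is its doubly bonded oxygen. C7 leaves C2 and joins C8, so a three-membered carbon ring closes, and the products are `[H]/[N:1]=[C:2](/C)O` and `O[C:8]1([OH:5])C[CH2:7]1`. As drawn, C2-N1 rises to a double bond and C8-O5 drops to a single bond. The reacting atoms form a ring of six atoms at the transition state. Which other reactions change the same bonds, and what can they tell us before this case is looked at by itself?

The members of the class share this much: C7-C8 and O5-H1 form, C2-C7 and N1-H1 break, and C2-N1 and C8-O5 change their bond order, from one reactant molecule, in the RGD1 data set, computed anew at B3LYP-D3(BJ)/def2-SVP. Nothing else is shared by rule. The numbers of the class are counted over 47 of the reactions of this class from the RGD1 data set that we have computed anew, each with a path of our own that joins its two ends.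

Geometry comes before energy. How wide is the spread of the carbon-carbon distances at those saddle points? The count has a 90th-percentile C7-C8 length of 2.19 Å at the transition states of the class and a 90th-percentile C2-C7 length of 2.52 Å. For the travelling hydrogen the range on the oxygen side runs from a 10th-percentile O5-H1 length of 1.07 Å to a 90th-percentile O5-H1 length of 1.73 Å, and on the nitrogen side there is a 10th-percentile N1-H1 length of 1.05 Å.

What does that say for our molecule? For the closing ring bond, the class card's estimate of 1.99 Å for C7-C8 at the transition state, made without this reaction, came out 0.17 Å too long. For the bond that lets the fragments part, the class card's estimate of 2.38 Å for C2-C7 at the transition state, made without this reaction, came out 0.13 Å too short. On the hydrogen's two partners, the class card's estimate of 1.57 Å for O5-H1 at the transition state, made without this reaction, came out exactly right, and the class card's estimate of 1.08 Å for N1-H1 at the transition state, made without this reaction, came out exactly right. The optimised saddle point itself has C7-C8 at 1.82 Å and O5-H1 at 1.57 Å and C2-C7 at 2.51 Å and N1-H1 at 1.08 Å at the transition state.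

How far has the hydrogen moved compared with the carbon skeleton? A word on the yardstick: the bond orders are of Wiberg's kind, in the IAO basis, at B3LYP-D3(BJ)/def2-SVP. By that yardstick, at the transition state, O5-H1 is less advanced than C7-C8, and at the transition state, C2-C7 is further along than N1-H1. Within the hydrogen transfer, at the transition state, N1-H1 and O5-H1 are about equally far along. On the path as a whole, this is a central transition state.

Now the question a synthetic chemist cares about: how high is the hill? For the energies, the level is ωB97M-V/def2-TZVP//B3LYP-D3(BJ)/def2-SVP in the gas phase and the energies are given in electronic energy, unless something else is named; a barrier is counted from the minimum at the reactant end of the path. The anchor is a median barrier of the class of 69.4 kcal/mol in electronic energy above the minimum at the reactant end of the path. Applied to this substrate, the class card's estimate of 69.3 kcal/mol for the barrier in electronic energy above the minimum at the reactant end of the path at ωB97M-V/def2-TZVP//B3LYP-D3(BJ)/def2-SVP in the gas phase, made without this reaction, came out 11.0 kcal/mol too low. How reliable is such a shortcut over the counted reactions? The test yields a mean absolute error of 12.1 kcal/mol for the card's own estimate of the barrier in electronic energy (the median of the other members), each member left out in turn. For this reaction the calculation finds a barrier of 80.3 kcal/mol in electronic energy above the minimum at the reactant end of the path at ωB97M-V/def2-TZVP//B3LYP-D3(BJ)/def2-SVP in the gas phase. And where do the two products end up against the starting acid? The path ends with a reaction energy of 38.4 kcal/mol in electronic energy between the minima at the two ends of the path at ωB97M-V/def2-TZVP//B3LYP-D3(BJ)/def2-SVP in the gas phase.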